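A: Start with the bonds. In `O=[C:9]1[NH:7][CH2:4][NH:8]1` the bonds C4-N8 and N7-C9 break. C4-N7 rises to a double bond, and N8-C9 rises to a double bond as well. The whole change is `O=[C:9]1[NH:7][CH2:4][NH:8]1>>[NH:7]=[CH2:4].O=[C:9]=[NH:8]`.

B: Let me read the reactant. The drawn molecule is a ring of four atoms: the carbonyl carbon C9, the nitrogen N7, the methylene carbon C4 and the nitrogen N8. The oxygen stands outside the ring on C9. Both nitrogens carry a hydrogen.

A: Yes. The two bonds that break lie opposite each other in that ring, so two fragments come out. One is `[CH2:4]=[NH:7]`, made of C4 and N7. The other is `[NH:8]=[C:9]=O`, made of N8, C9 and the oxygen.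

B: And the saddle point?

A: There the reacting atoms form a ring of four atoms: C4, N7, C9 and N8. The saddle point and the minima on both sides of it were optimised at B3LYP-D3(BJ)/def2-SVP, and every other level is a single point on those geometries.

B: Then my questions are plain ones. How high is the barrier at the geometry's own level? What does each of the other levels give for it? How endothermic is the cleavage at each level?

A: A convention before any energy: unless something else is named, an energy here is an electronic energy at B3LYP-D3(BJ)/def2-SVP in the gas phase, and a barrier is counted from the minimum at the reactant end of the path.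

B: Good. Now the barrier, level by level.

A: For the cleavage, the barrier in electronic energy above the minimum at the reactant end of the path in the gas phase, always with the saddle point and the minima on both sides as optimised at B3LYP-D3(BJ)/def2-SVP, comes to 43.2 kcal/mol at B3LYP-D3(BJ)/def2-SVP, 43.6 kcal/mol at B3LYP/def2-SVP, 47.0 kcal/mol at M06-2X/def2-TZVP and 45.7 kcal/mol at ωB97M-V/def2-TZVP.

B: Now the two ends of the path. What separates the ring from the pair of fragments?

A: At the geometry's own level the calculation finds a reaction energy of 13.2 kcal/mol in electronic energy between the minima at the two ends of the path at B3LYP-D3(BJ)/def2-SVP in the gas phase. With the dispersion term left off there is a reaction energy of 12.3 kcal/mol in electronic energy between the minima at the two ends of the path at B3LYP/def2-SVP//B3LYP-D3(BJ)/def2-SVP in the gas phase.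

B: And the two remaining levels?

A: The next in order has a reaction energy of 12.1 kcal/mol in electronic energy between the minima at the two ends of the path at M06-2X/def2-TZVP//B3LYP-D3(BJ)/def2-SVP in the gas phase. The fourth comes out with a reaction energy of 12.4 kcal/mol in electronic energy between the minima at the two ends of the path at ωB97M-V/def2-TZVP//B3LYP-D3(BJ)/def2-SVP in the gas phase.

B: Back to the barrier. How does each level stand against the level of the geometry? Keep the same order.

A: To begin, going from B3LYP-D3(BJ)/def2-SVP to B3LYP/def2-SVP//B3LYP-D3(BJ)/def2-SVP, in electronic energy in the gas phase, moves the barrier, counted from the minimum at the reactant end of the path, by 0.4 kcal/mol, which counts as about the same.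

B: Next.

A: Here going from B3LYP-D3(BJ)/def2-SVP to M06-2X/def2-TZVP//B3LYP-D3(BJ)/def2-SVP, in electronic energy in the gas phase, raises the barrier, counted from the minimum at the reactant end of the path, by 3.7 kcal/mol.

B: And the fourth level?

A: Finally, going from B3LYP-D3(BJ)/def2-SVP to ωB97M-V/def2-TZVP//B3LYP-D3(BJ)/def2-SVP, in electronic energy in the gas phase, raises the barrier, counted from the minimum at the reactant end of the path, by 2.5 kcal/mol.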